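How high is the barrier of this step, what does its transition state look like, and how close did a forecast from the structures alone come?

Start with what the forecaster had in front of it. It could see the structures of the two reacting molecules and the bonds that change, along with the level and the medium. It could see no number of the calculation, so every energy and every length in its answer had to come from reasoning.

The reaction as drawn is `O=C1CC[N+:9](=[CH2:5])[N-:7]1.COC[CH:2]=[CH2:3]>>COC[C@@H:2]1[N:7]2C(=O)CC[N:9]2[CH2:5][CH2:3]1`. The step drawn here, read from left to right, is a 1,3-dipolar cycloaddition of an azomethine imine to an alkene. Partner A is `[CH2:5]=[N+:9]1CCC(=O)[N-:7]1`, which bears C5, N7 and N9, and partner B is `[CH2:3]=[CH:2]COC`, which bears C2 and C3.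

Read the structures before anything else. Partner A is built on a ring of five atoms. N9 in that ring carries the formal positive charge and is double-bonded to the methylene carbon C5 outside the ring. Its neighbour N7 carries the formal negative charge and is bonded to the carbonyl carbon of the ring. Partner B is a terminal alkene: C3 is the methylene end of the double bond, and C2 carries the methoxymethyl group. Two bonds form, C5-C3 and N7-C2. C5-N9 drops to a single bond, and C3-C2 drops to a single bond. The product is a pair of five-membered rings that share a nitrogen-nitrogen bond.

Now follow the forecaster. It judged the orbital match between an unactivated alkene and this dipole to be mediocre. It concluded that the barrier would bear the cost of that match, and it guessed a figure for it. The forecaster argued that the charge on N7 would be spread onto the carbonyl. It thought that N7 would then be a reluctant nucleophile. It reasoned that C2 would be the harder carbon to reach. The forecaster pictured C5 as the electrophilic end of the dipole. It expected these points to keep N7-C2 the longer of the two forming bonds at the transition state, and it guessed a length for each. The forecaster judged that the forming bonds would be only partly developed at that point. It concluded that the transition state would be central.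

Now to the calculation, taking the path as a whole. Along the path the bonds change in one stage.

What does the saddle point look like at the carbon end? The optimised structure has C5-C3 at 2.11 Å at the transition state. The forecast of 2.20 Å for C5-C3 was 0.09 Å too long, which counts as a hit.

At the nitrogen end, the same structure has N7-C2 at 2.36 Å. The forecast of 2.45 Å for N7-C2 was 0.09 Å too long, which counts as a hit.

For scale, the finished ring has C5-C3 at 1.53 Å at the product end of the path and N7-C2 at 1.46 Å.

Lengths are one measure, and bonding is another. By bond order is meant the Wiberg bond order in the IAO basis, by charge the IAO charge, at B3LYP-D3(BJ)/def2-SVP. With that settled, how far have the bonds come? The two new bonds show a bond order of 0.43 for C5-C3 at the transition state and a bond order of 0.26 for N7-C2. The two bonds drawn double in the partners show a bond order of 1.36 for C5-N9 and a bond order of 1.52 for C3-C2. C5-C3 has made 42% of its change in bond order, and N7-C2 has made 26% of its change in bond order. The two forming bonds have made 34% of their change in bond order on average. The blind forecast that the transition state would be central does not hold: this is an early transition state.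

Charge moves between the partners on the way there: partner B has given up 0.04 e of charge at the transition state, and partner A has taken up 0.04 e of charge at the transition state.

That leaves the energies. The level is ωB97X-D/def2-TZVP//B3LYP-D3(BJ)/def2-SVP in the gas phase, the energies are given in free energy (low modes after Grimme, 1 M) and a barrier is counted from the complex of the two partners, unless something else is named.

What does it cost to bend the partners into their shapes at the saddle point? Here the electronic distortion energy of partner A at B3LYP-D3(BJ)/def2-SVP in the gas phase, 13.7 kcal/mol, is larger than that of partner B, 9.8 kcal/mol. Against that cost the calculation sets an electronic interaction energy of -25.4 kcal/mol between the two distorted partners at the transition state at B3LYP-D3(BJ)/def2-SVP in the gas phase.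

Over the whole step, the two ends of the path differ by a reaction energy of -29.1 kcal/mol in free energy (low modes after Grimme, 1 M) between the minima at the two ends of the path at ωB97X-D/def2-TZVP//B3LYP-D3(BJ)/def2-SVP in the gas phase.

And the height of the climb? The calculation arrives at a barrier of 18.1 kcal/mol in free energy (low modes after Grimme, 1 M) above the complex of the two partners at ωB97X-D/def2-TZVP//B3LYP-D3(BJ)/def2-SVP in the gas phase. The blind forecast of 27.0 kcal/mol for the barrier in free energy (low modes after Grimme, 1 M) above the complex of the two partners at ωB97X-D/def2-TZVP//B3LYP-D3(BJ)/def2-SVP in the gas phase was 8.9 kcal/mol too high.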